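The reactant end of the path holds two partners, and the step that starts from them is drawn as `C[C:5]#[N+:4][CH2-:2].c1ccc(S[CH:7]=[CH2:8])cc1>>C[C:5]1=[N:4][CH2:2][CH2:8][C@H:7]1Sc1ccccc1`.

The step drawn here, read from left to right, is a 1,3-dipolar cycloaddition of a nitrile ylide to an alkene.

One partner is `C[C:5]#[N+:4][CH2-:2]`. Its C5 carries a methyl group and is joined by a triple bond to N4, the atom with the formal positive charge; N4 is bonded in turn to C2, a methylene end with the formal negative charge. That makes a chain of three atoms, C5, N4 and C2, whose two ends are both carbon. The other partner is `c1ccc(S[CH:7]=[CH2:8])cc1`. Its C7 and C8 are joined by a double bond; C7 carries a sulfur atom, that sulfur bears a phenyl ring, and C8 is a terminal methylene carbon.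

The product as drawn is `C[C:5]1=[N:4][CH2:2][CH2:8][C@H:7]1Sc1ccccc1`. Read against the two partners, it shows that C5-C7 forms and that C2-C8 forms, so each end of the three-atom chain is joined to one carbon of the double bond: C5 to C7, the carbon with the sulfur, and C2 to C8. C7-C8 drops to a single bond. The new ring of the product has five members, one of them nitrogen. The methyl group stays on the carbon of the carbon-nitrogen double bond, and the sulfur substituent stands on the ring carbon next to it. What the drawing leaves open is how the energy runs between the two ends.

Unless something else is named, an energy here is an electronic energy at B3LYP-D3(BJ)/def2-SVP in the gas phase, and a barrier is counted from the complex of the two partners. The charges are IAO charges and the bond orders are of Wiberg's kind, in the IAO basis. The pairs of atoms to watch are C5 with C7 and C2 with C8. In the calculation, at 2% of the stretch of the path in which the bonds change the electronic energy at B3LYP-D3(BJ)/def2-SVP in the gas phase is 6.5 kcal/mol above the complex of the two partners, with C5-C7 at 2.82 Å (bond order 0.05), C2-C8 at 3.00 Å (0.06).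

Where on the path does the transition state lie? The transition state comes at 44% of the stretch of the path in which the bonds change. How high does it stand? The climb comes out as a 9.1 kcal/mol barrier above the complex of the two partners, in electronic energy at B3LYP-D3(BJ)/def2-SVP in the gas phase. Beside it stands a 10.2 kcal/mol barrier above the complex of the two partners, in electronic energy at ωB97M-V/def2-TZVP//B3LYP-D3(BJ)/def2-SVP in the gas phase. How far have the two forming bonds come at the transition state? The two forming bonds have made 22% of their change in bond order at the transition state, on average: by that measure (under 40% early, over 60% late) it is early; where it lies on the way, in per cent of the stretch, is another measure. Along the path the bonds change in one stage.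

C5-C7 and C2-C8 are the contacts to read again on the product side of the transition state. There, at 74% of the stretch of the path in which the bonds change the electronic energy at B3LYP-D3(BJ)/def2-SVP in the gas phase is 11.1 kcal/mol below the complex of the two partners, with C5-C7 at 2.10 Å (bond order 0.64), C2-C8 at 1.95 Å (0.78).

The point at 74% of that stretch is not the path's end: its energy stands 52.0 kcal/mol above the minimum at the product end of the path. The calculation finds a reaction energy between the minima at the two ends of the path, in electronic energy at B3LYP-D3(BJ)/def2-SVP in the gas phase that comes to -63.1 kcal/mol. B3LYP-D3(BJ)/def2-SVP puts this step's reaction energy too high: on the same geometries ωB97M-V/def2-TZVP gives -70.9 kcal/mol.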